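The forecaster could see the two structures, the bonds drawn to change, the level and the medium, and it could see no number of the calculation. The step on the page is `CO[C:7]#[CH:5].C[S:3][OH:4]>>CO[C:7](=[CH2:5])[S@@:3](C)=[O:4]`.

As drawn, from left to right, this step is a syn addition of a sulfenic acid to an alkyne over five centres, giving the vinyl sulfoxide.

Partner A is `[CH:5]#[C:7]OC`, which bears C5 and C7, and partner B is `C[S:3][OH:4]`, which bears S3, O4 and H4.

Reading the drawing gives the following. The methoxy group stands on C7, and C5 is the terminal carbon with its one hydrogen. S3 carries a methyl group and O4, and O4 carries H4. Three bonds are marked: C5-H4 forms, C7-S3 forms and O4-H4 breaks. On the right, C5 and C7 are joined by a double bond, C5 is a methylene end, and the sulfur-oxygen link is drawn double.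

What could be reasoned from that alone? The forecaster reasoned that the lone pair of the methoxy group would push electron density onto C5. That end should welcome the acidic proton, and C7 should take the sulfur. The forecaster expected this matching of the two ends to lower the barrier. The forecaster thought that trading a weak sulfur-oxygen single bond for a strong double bond would add a strong driving force. It pictured O4-H4 as noticeably stretched at the transition state, and it pictured C5-H4 as a forming bond. The forecaster argued that so exothermic a step should keep the transition state from being late. It reasoned that the coupled, cyclic bond changes should keep it from being very early. The forecaster concluded that the transition state would be central.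

How high is the climb? The level is B3LYP-D3(BJ)/def2-TZVP//B3LYP-D3(BJ)/def2-SVP in the gas phase and the energies are given in electronic energy, unless something else is named; a barrier is counted from the separated molecules.

To come together, both partners have to give up their relaxed shapes, and that has a price. The electronic distortion energy of partner B at B3LYP-D3(BJ)/def2-SVP in the gas phase, 16.6 kcal/mol, is smaller than that of partner A, 20.1 kcal/mol. Set against this price, the calculation has an electronic interaction energy of -33.9 kcal/mol between the two distorted partners at the transition state at B3LYP-D3(BJ)/def2-SVP in the gas phase. The 20.1 kcal/mol of electronic energy to distort partner A, the 16.6 kcal/mol of electronic energy to distort partner B and the electronic interaction energy of -33.9 kcal/mol between them add up to the barrier of 2.8 kcal/mol in electronic energy above the separated molecules at B3LYP-D3(BJ)/def2-SVP in the gas phase.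

The height of the climb for the step comes to a 4.6 kcal/mol barrier in electronic energy above the separated molecules at B3LYP-D3(BJ)/def2-TZVP//B3LYP-D3(BJ)/def2-SVP in the gas phase. The blind forecast of 16.0 kcal/mol for the barrier in electronic energy above the separated molecules at B3LYP-D3(BJ)/def2-TZVP//B3LYP-D3(BJ)/def2-SVP in the gas phase came out 11.4 kcal/mol too high.

What lies at the other end of the path? The product `C=C(OC)[S@@](C)=O` stands there, and the step as a whole has a -42.1 kcal/mol reaction energy in electronic energy between the separate, relaxed molecules of the two sides at B3LYP-D3(BJ)/def2-TZVP//B3LYP-D3(BJ)/def2-SVP in the gas phase.

Where does H4 stand at the saddle point? Take its new partner C5 to begin with. The optimised structures have C5-H4 measuring 1.09 Å at the product end of the path and C5-H4 measuring 1.47 Å at the transition state. The forecast of 1.45 Å for C5-H4 came out 0.02 Å too short, which counts as a hit.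

The old partner of H4 is O4. Here the path starts from O4-H4 measuring 0.98 Å at the reactant end of the path and reaches O4-H4 measuring 1.14 Å at the transition state. The forecast of 1.20 Å for O4-H4 came out 0.06 Å too long, which counts as a hit.

The bond to sulfur remains. The computed path has C7-S3 measuring 2.40 Å and ends with C7-S3 measuring 1.85 Å at the product end of the path.

Which way does charge pass between the partners? Charges are IAO charges and bond orders are Wiberg bond orders in the IAO basis, at B3LYP-D3(BJ)/def2-SVP. The frontier orbitals come in here: the gap from the HOMO of partner B to the LUMO of partner A at B3LYP-D3(BJ)/def2-SVP, 7.4 eV, is larger than the gap from the HOMO of partner A to the LUMO of partner B at B3LYP-D3(BJ)/def2-SVP, 6.6 eV. At the saddle point, partner A has taken up 0.12 e of charge at the transition state, and partner B has given up 0.12 e of charge at the transition state. On the sulfur, the path goes from a charge of 0.33 e on S3 at the reactant end of the path to a charge of 0.57 e on S3 at the transition state.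

Which atoms carry the motion across the barrier? The saddle point has a single imaginary frequency of 717i cm-1, and the path runs in one stage. Of the stretching of the three forming and breaking bonds in the imaginary mode, C5-H4 makes up 56%. Of the stretching of the three forming and breaking bonds in the imaginary mode, O4-H4 makes up 41%. Of the stretching of the three forming and breaking bonds in the imaginary mode, C7-S3 makes up 3%. Along the path O4-H4 and C5-H4 change together.

How far has the whole change come at the saddle point? C5-H4 has made 35% of its change in bond order at the transition state, C7-S3 has made 42% of its change in bond order and O4-H4 has made 36% of its change in bond order. At the transition state, O4-H4 and C5-H4 are about equally far along. The three forming and breaking bonds have made 38% of their change in bond order on average at the transition state. The blind forecast that the transition state would be central does not hold: this is an early transition state.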